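The groups on and next to the reacting atoms can be read off the drawing of the step: `CC(C)/[N:1]=[C:2](\C)[CH-:5][N+:8]#[C:4]C>>CC(C)[n:1]1[c:4](C)[n:8][cH:5][c:2]1C`. The step drawn here, read from left to right, is a ring closure of a C-imidoyl nitrile ylide to an imidazole.

On the left stands one open-chain molecule with no ring in it, and its backbone of N1, C2, C5, N8 and C4 is a chain of five atoms. At one end, N1 is an imine nitrogen that carries an isopropyl group and has a double bond to C2. C2 carries a methyl group and has a single bond to C5, a carbon with one hydrogen and a formal negative charge. C5 is bonded to N8, which has a formal positive charge and a triple bond to C4. At the other end of the chain, C4 carries the second methyl group.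

On the right stands one neutral molecule, an imidazole with a five-membered ring. The one new bond is C4-N1, which closes that ring and places C4 between the two ring nitrogens, N1 and N8. No bond between two atoms is gone on the product side. C4-N8 drops from a triple to a double bond. C2-N1 drops to a single bond. C5-C2 rises to a double bond. The formal charges on C5 and N8 have no counterpart in the product, which carries none.

A single level serves throughout, B3LYP-D3(BJ)/def2-SVP in the gas phase, for geometries and harmonic frequencies too; both reaction energies are taken between the reactant and the product, each at its lowest located minimum, the reactant side's energy being taken off the product side's; in this class one molecule becomes another; each species counts as an ideal gas at 1 atm, 298.15 K. This step's reaction energy: -59.8 kcal/mol in electronic energy, -53.8 kcal/mol in free energy; the correction is +6.0 kcal/mol. This correction is made of +2.2 kcal/mol in zero-point energy and thermal enthalpy and +3.8 kcal/mol in the entropy term. Leaving the class aside and counting all 14,077 computed steps in which one molecule becomes another, none larger than 26 non-hydrogen atoms, the median of the corrections is 0.0 kcal/mol and four in five fall between -1.7 kcal/mol and +2.8 kcal/mol; so a step of no known class is estimated by its electronic reaction energy unchanged, with 2.8 kcal/mol as the margin. Counting this class alone, 43 steps give a median correction of +4.9 kcal/mol, four in five between +4.0 kcal/mol and +5.7 kcal/mol; this step's own correction lies over that range. The reaction energy in free energy of a further step of this class is estimated by its electronic reaction energy plus 4.9 kcal/mol, the margin being 0.9 kcal/mol, as far as that range reaches from the median; what the margin covers is the correction's spread, not the error of a reaction energy. On this step the coarser rule adds nothing: -59.8 kcal/mol against -53.8 kcal/mol computed, 6.0 kcal/mol apart, outside the coarser rule's margin of 2.8 kcal/mol. By the class's rule the estimate is -59.8 kcal/mol plus 4.9 kcal/mol, or -54.9 kcal/mol: a gap of 1.1 kcal/mol to the computed -53.8 kcal/mol, outside that rule's margin of 0.9 kcal/mol; on this step the class's rule is the closer of the two.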